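`FC(F)(F)[CH2:2]/[CH:5]=[CH:11]\[CH:4]=[CH:7]/[CH:6]=[CH2:3]>>FC(F)(F)/[CH:2]=[CH:5]/[CH:11]=[CH:4]\[CH:7]=[CH:6]/[CH3:3]`

`NC(=O)[CH2:2]/[CH:5]=[CH:11]\[CH:4]=[CH:7]/[CH:6]=[CH2:3]>>NC(=O)/[CH:2]=[CH:5]/[CH:11]=[CH:4]\[CH:7]=[CH:6]/[CH3:3]`

As drawn, from left to right, either reaction is a [1,7]-sigmatropic hydrogen shift.

One group separates these two reactions: the trifluoromethyl member carries a trifluoromethyl group on C2, the carbamoyl member carries a carbamoyl group there, and nothing else in the drawing changes. The trifluoromethyl group is a carbon bearing three fluorines; the carbamoyl group is a carbonyl carbon bearing an amino group. Each starting molecule is an open chain of seven labelled carbons. C2 is a saturated carbon holding H2, the group and C5. From C5 the chain runs through three alternating double bonds, C5-C11, C4-C7 and C6-C3, and it ends at C3, a methylene end.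

In both members, the C2-H2 bond breaks and the H2-C3 bond forms. C5-C11, C4-C7 and C6-C3 each drop to a single bond, while C2-C5, C11-C4 and C7-C6 each rise to a double bond. The changed group sits directly on C2, an atom of the reacting bonds. No bond of the group itself forms or breaks. The products are open-chain trienes with the group on a doubly bonded carbon at one end and a methyl group, made up of C3 and the former H2, at the other.

No lower barrier is named where the two lie within 1.0 kcal/mol; each structure is optimised at B3LYP-D3(BJ)/def2-SVP, and the harmonic frequencies are computed on it at the same level; either member's barrier starts from the reactant at its lowest located minimum; the barriers are given at B3LYP-D3(BJ)/def2-SVP, in the gas phase, all of them; for the free energies every molecule counts as an ideal gas at 1 atm and 298.15 K.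

The trifluoromethyl member's barrier stands at 21.2 kcal/mol and the carbamoyl member's at 18.9 kcal/mol in electronic energy; the gap is 2.3 kcal/mol, and the lower barrier is the carbamoyl member's.

The trifluoromethyl member comes to a barrier of 20.7 kcal/mol in free energy, the carbamoyl member to one of 18.1 kcal/mol: the carbamoyl member has the lower barrier, by 2.6 kcal/mol.

Between electronic energy and free energy the two barriers move by -0.5 kcal/mol (the trifluoromethyl member) and -0.8 kcal/mol (the carbamoyl member): the gap (the carbamoyl member's barrier less the trifluoromethyl member's) goes from -2.3 kcal/mol to -2.6 kcal/mol and so moves by 0.3 kcal/mol.

Over 164 counted pairs, made of 66 reactions of this class, the median size of a barrier's move is 0.7 kcal/mol, that of a gap's move 0.3 kcal/mol; 0.7 kcal/mol or less is the move of eight gaps in ten; among the 102 pairs with a called gap in electronic energy the order is the same in free energy for 79, the other way round for none and too close to call for 23; this pair is one of those counted.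

With a further pair of the class in view, take the gap in electronic energy as the estimate of the gap in free energy, usually to within 0.7 kcal/mol; the barriers themselves move at least twice as far: 0.7 kcal/mol in the median against 0.3 kcal/mol; none of these numbers says how accurate the harmonic treatment is.

For this pair the gap's move is 0.3 kcal/mol: within the 0.7 kcal/mol that covers eight cases of ten; the order of the two holds, with the carbamoyl member the lower in electronic energy as in free energy.

How often such an estimate holds was counted on some computed cases of the class; for further cases it may hold less often.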